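`C[n:2]1[n:7][n:3][c:6](-c2ccc(-c3ccoc3)cc2)[n:8]1`

A methyl group on N2 and an aryl group on C6 are the substituents that the reaction as drawn places on the reacting atoms: `C[n:2]1[n:7][n:3][c:6](-c2ccc(-c3ccoc3)cc2)[n:8]1>>C[N-:2][N+:8]#[C:6]c1ccc(-c2ccoc2)cc1.[N:7]#[N:3]`. The step drawn here, read from left to right, is a loss of dinitrogen from a 2,5-disubstituted tetrazole to a nitrile imine.

The reactant is a five-membered ring of four nitrogen atoms and one carbon atom, drawn neutral, with no formal charges on any atom. Read round from the methylated nitrogen, the ring runs N2, N7, N3, C6, N8 and closes back on N2. N7, N3 and N8 carry no substituent. The aryl group on C6 is a benzene ring, and at the position para to C6 that benzene ring bears a furan ring, attached through a carbon that has no bond to the furan oxygen. Neither the benzene ring nor the furan ring holds a labelled atom, and both are drawn unchanged on the two sides of the reaction.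

C6 has two ring neighbours, N3 and N8, and N2 has two ring neighbours, N7 and N8. Two bonds break: C6-N3 and N2-N7. Each of them is a ring bond, so the five-membered ring is lost, and the adjacent atoms N7 and N3 leave as a separate molecule, dinitrogen, drawn with a triple bond between them. The other three ring atoms stay joined as an open chain. In it, C6 keeps its aryl group and is drawn with a triple bond to N8, which bears a formal positive charge, while N2 keeps its methyl group and bears a formal negative charge.

On geometries from B3LYP-D3(BJ)/def2-SVP throughout: electronic energies in the gas phase, with barriers from the reactant at its lowest located minimum. This step's barrier is 44.0 kcal/mol at B3LYP-D3(BJ)/def2-SVP and 40.2 kcal/mol at B3LYP-D3(BJ)/def2-TZVP: it moves by -3.8 kcal/mol. Of its class 171 steps are computed alike: for them that move has a median of -3.5 kcal/mol, and eight of ten lie between -3.8 kcal/mol and -3.1 kcal/mol: this step lies at the lower edge of that span. What to allow for on a next step of this class computed alike: 0.4 kcal/mol around the barrier at B3LYP-D3(BJ)/def2-SVP with the class's median added, as in eight of ten or more of these steps. This step's own sum, 40.5 kcal/mol, misses its barrier at B3LYP-D3(BJ)/def2-TZVP by 0.3 kcal/mol: within the allowance; without the median added the miss is 3.8 kcal/mol; this step is itself among the 171 steps counted.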